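Let us begin with the ring in which the bonds change, the ring of five reacting atoms at the saddle point of this step: `COC(=O)[CH:1]=[N+:4]=[N-:2].CC[C:5]#[CH:7]>>CC[C:5]1=[CH:7][N:2]=[N:4][C@H:1]1C(=O)OC`. On the board, C1, N4 and N2 come from the diazo compound `COC(=O)[CH:1]=[N+:4]=[N-:2]`, with the ester group on C1. C5 and C7 are the two carbons of the triple bond in `[CH:7]#[C:5]CC`, with the ethyl group on C5 and a hydrogen on C7. As drawn, from left to right, this step is a 1,3-dipolar cycloaddition of a diazo compound to an alkyne.

Two bonds form, C1-C5 and N2-C7. C1-N4 drops to a single bond. C5-C7, drawn as a triple bond on the left, stands as a double bond in the product.

We locate this saddle point and the minima on both sides at B3LYP-D3(BJ)/def2-SVP, and every other level here is a single point on those geometries. The saddle point is s-trans: the non-reacting carbonyl group on C1 has its oxygen on the side of its bond to C1 away from the double bond C1-N4.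

Some questions go up on the board. How high is the barrier at the level of the geometries? What do the two single-point levels give for this step? How far does each of them stand from that opening figure?

The level is B3LYP-D3(BJ)/def2-SVP in the gas phase, the energies are given in electronic energy and a barrier is counted from the separated molecules, unless something else is named. The calculation gives a barrier that comes to 15.9 kcal/mol in electronic energy above the separated molecules at B3LYP-D3(BJ)/def2-SVP in the gas phase. Now we change the basis set on those geometries, and this brings a barrier that comes to 19.0 kcal/mol in electronic energy above the separated molecules at B3LYP-D3(BJ)/def2-TZVP//B3LYP-D3(BJ)/def2-SVP in the gas phase. We then take the third level, on the same geometries, with that basis set and another functional, and we write down a barrier that comes to 22.6 kcal/mol in electronic energy above the separated molecules at ωB97X-D/def2-TZVP//B3LYP-D3(BJ)/def2-SVP in the gas phase.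

Now the reaction energies, in the same order of levels. For the step from the two starting molecules to the ring, we begin with a reaction energy that comes to -46.0 kcal/mol in electronic energy between the separate, relaxed molecules of the two sides at B3LYP-D3(BJ)/def2-SVP in the gas phase. The next level, on those geometries, brings a reaction energy that comes to -40.3 kcal/mol in electronic energy between the separate, relaxed molecules of the two sides at B3LYP-D3(BJ)/def2-TZVP//B3LYP-D3(BJ)/def2-SVP in the gas phase. The third level, on the same geometries, brings a reaction energy that comes to -46.5 kcal/mol in electronic energy between the separate, relaxed molecules of the two sides at ωB97X-D/def2-TZVP//B3LYP-D3(BJ)/def2-SVP in the gas phase.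

We return to the barrier and ask how far apart the entries on the board stand. Taking the single-point levels in the order we used, with B3LYP-D3(BJ)/def2-SVP as the reference, B3LYP-D3(BJ)/def2-TZVP//B3LYP-D3(BJ)/def2-SVP gives a barrier, counted from the separated molecules, that is 3.1 kcal/mol higher, in electronic energy in the gas phase. For the remaining level on the board, with B3LYP-D3(BJ)/def2-SVP as the reference, ωB97X-D/def2-TZVP//B3LYP-D3(BJ)/def2-SVP gives a barrier, counted from the separated molecules, that is 6.7 kcal/mol higher, in electronic energy in the gas phase.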